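How close can a forecast made from the bare structures come to the transition state and barrier of this step?

Let us start with what the forecaster could see: the structures, the bonds that change, the level, the medium and the question asked. It saw no number of the calculation, so every length and energy had to come from reasoning. The step is drawn as `COC(=O)[C@:1]12C[C@@H](c3nccs3)[C@H:3]([CH:2]=[CH:9]1)[O:5][C:6]2=O>>COC(=O)[C:1]1=[CH:9][CH:2]=[CH:3][C@H](c2nccs2)C1.O=[C:6]=[O:5]`.

As drawn, from left to right, this step is a retro-Diels-Alder loss of carbon dioxide from the bicyclic adduct of a 2-pyrone and an alkene.

Now follow the atoms around the bridge, and keep the drawing beside you. C1 carries the ester group and is joined to C6 and to C9. C9 is doubly bonded to C2, and C2 is joined to C3. C3 is joined to O5, and O5 is joined to C6, which also carries the carbonyl oxygen. Going the other way around the carbon ring, a methylene and a carbon bearing the thiazole ring link C1 to C3. The two bonds that break are C1-C6 and C3-O5, so O5, C6 and the carbonyl oxygen leave as carbon dioxide. In the drawn product, C1-C9 and C2-C3 have risen to double bonds, C9-C2 has dropped to a single bond, and O5-C6 has risen to a double bond.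

Here is how the forecaster argued from that drawing. The forecaster reasoned that the ester on C1 would take up negative charge as C1-C6 lengthened. It expected C1-C6 to be the more stretched of the two breaking bonds. The forecaster reasoned that C3-O5 would trail slightly because positive charge on the allylic C3 would be poorly stabilised, a premise that is probably mistaken, since the neighbouring C9-C2 double bond can delocalise that charge. The forecaster judged that a step with a large driving force would still need both sigma bonds stretched, so the transition state should be central. The forecaster reasoned that an ester on the bridgehead C1 would stabilise anionic charge and ease the extrusion, which should bring the barrier down.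

Now we can turn to the calculation. Its saddle point carries a single imaginary frequency of 578i cm-1. Its shape is s-cis: the non-reacting carbonyl group on C1 has its oxygen on the same side of its bond to C1 as the forming double bond C1-C9.

Take the carbon-carbon bond that breaks. The structure starts with C1-C6 measuring 1.54 Å at the reactant end of the path, and the saddle point has C1-C6 measuring 1.87 Å at the transition state. The forecast of 2.20 Å for C1-C6 came out 0.33 Å too long.

The other breaking bond starts with C3-O5 measuring 1.45 Å at the reactant end of the path, and the saddle point has C3-O5 measuring 2.10 Å at the transition state. The forecast of 2.00 Å for C3-O5 came out 0.10 Å too short, which counts as a hit.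

Lengths alone leave open how far each bond has come. For that question, note that bond orders are Wiberg bond orders in the IAO basis and charges are IAO charges, at B3LYP-D3(BJ)/def2-SVP. C1-C6 has made 43% of its change in bond order at the transition state, and C3-O5 has made 67% of its change in bond order. The forecast that C1-C6 would be the more stretched bond, with C3-O5 trailing, does not hold. On average the two breaking bonds stand at 55% of their change in bond order. The blind forecast that the transition state would be central holds: this is a central transition state.

You can look closer at the same geometry. The bond order of C3-O5 at the transition state, 0.30, is smaller than that of C1-C6, 0.52. The carbon ring holds a bond order of 1.25 for C1-C9 at the transition state, a bond order of 1.40 for C2-C3 and a bond order of 1.47 for C9-C2. The leaving fragment has a bond order of 1.52 for O5-C6. The path runs in one stage, and along the path C3-O5 changes before C1-C6. In the motion across the saddle point, C1-C6 makes up 69% of the stretching of the two breaking bonds in the imaginary mode, and C3-O5 makes up 31% of the stretching of the two breaking bonds in the imaginary mode.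

That leaves the energies. What follows is electronic energy at ωB97M-V/def2-TZVP on geometries from B3LYP-D3(BJ)/def2-SVP in the gas phase wherever nothing else is named, with each barrier counted from the reactant at its lowest located minimum. For the overall change, the calculation arrives at a reaction energy in electronic energy between the separate, relaxed molecules of the two sides at ωB97M-V/def2-TZVP//B3LYP-D3(BJ)/def2-SVP in the gas phase that comes to -7.1 kcal/mol. The climb to the saddle point comes out as a 37.8 kcal/mol barrier in electronic energy above the reactant at its lowest located minimum at ωB97M-V/def2-TZVP//B3LYP-D3(BJ)/def2-SVP in the gas phase. The blind forecast of 30.0 kcal/mol for the barrier in electronic energy above the reactant at its lowest located minimum at ωB97M-V/def2-TZVP//B3LYP-D3(BJ)/def2-SVP in the gas phase came out 7.8 kcal/mol too low.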